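Two drawn bonds define the change `Clc1cccc(/[N:6]=[CH:9]/[O:7][c:4]2ccccc2)c1>>Clc1cccc([N:6]([CH:9]=[O:7])[c:4]2ccccc2)c1`: C4-N6 forms and C4-O7 breaks. As drawn, from left to right, this step is a Chapman rearrangement. The reactant is the phenyl ester of a formimidic acid, with a chain of N6, C9 and O7 linking two benzene rings. N6 is doubly bonded to C9 and singly bonded to a ring carbon of a chlorophenyl group, in which the chlorine stands meta to N6. C9 carries one hydrogen and is singly bonded to O7. O7 joins C9 to C4, a ring carbon of an unsubstituted phenyl group. C4 bears no hydrogen, and its other two neighbours are ring carbons. In the step, C4 passes from O7 to N6 and remains the attachment point of the phenyl ring. O7-C9 rises to a double bond, and C9-N6 drops to a single bond. The product is a formamide in which O7 is the carbonyl oxygen, bonded to C9 alone. N6 is now a nitrogen with three carbon neighbours: C9, C4 and the ring carbon of the chlorophenyl group. It therefore bears two different aryl groups and one formyl group. The level is B3LYP-D3(BJ)/def2-SVP throughout, and the kind of energy is electronic; every structure stays as optimised in the gas phase; a solvent model changes the energy alone; every barrier is taken from the reactant at its lowest located minimum. In the gas phase this step's barrier is 44.9 kcal/mol; in a conductor-like polarizable continuum model of acetonitrile it is 42.8 kcal/mol; the shift with the change of medium is -2.1 kcal/mol. With 151 steps of this class counted, this change of medium moves the barrier by -2.1 kcal/mol in the median; -3.5 kcal/mol to -1.1 kcal/mol covers eight of ten steps; this step belongs to those counted and lies within that span. Should a further step of the class come up, the estimate of the barrier in the conductor-like model of acetonitrile is the value in the gas phase less 2.1 kcal/mol; the margin on that is 1.4 kcal/mol, the span's greatest distance from the median; the margin is on the shift alone, not on how true the continuum model is; with 1.4 kcal/mol of margin on 2.1 kcal/mol, eight cases of ten share the sign of the shift, while its size runs from -3.5 kcal/mol to -1.1 kcal/mol. For the step at hand, 44.9 kcal/mol less 2.1 kcal/mol gives 42.8 kcal/mol, the very value computed in the conductor-like model of acetonitrile, to the tenth; with nothing taken off the gap would be 2.1 kcal/mol.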